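How far along its path does the saddle point of this step lie, and does this step go with its class?

Let us take it slowly and begin with what the drawing itself tells us, reading the reaction from left to right: `O=[C:1]([N:6]=[N+:4]=[N-:2])[c:7]1cccc(C2CCC2)c1>>[N:2]#[N:4].O=[C:1]=[N:6][c:7]1cccc(C2CCC2)c1`. On the left stands one molecule, `[N-:2]=[N+:4]=[N:6][C:1](=O)[c:7]1cccc(C2CCC2)c1`. Look at C1 in it. C1 is a carbonyl carbon: it carries its oxygen by a double bond and has two single bonds, one to C7 and one to N6. C7 is a carbon of a benzene ring, so the carbonyl group sits directly on that ring. N6 is the inner end of an azide chain of three nitrogens, N6, N4 and N2, with the formal positive charge on N4 and the formal negative charge on N2. The molecule is thus an acyl azide. The benzene ring bears one other group, a cyclobutyl group, meta to C7, two ring bonds away from it. Each of the two ring carbons next to C7 carries a hydrogen.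

On the right stand two molecules: dinitrogen, `N#N`, and an isocyanate, `O=C=Nc1cccc(C2CCC2)c1`, which still has the cyclobutyl group on its benzene ring.

The step drawn here, read from left to right, is a Curtius rearrangement.

Now go through the two sides bond by bond. Two bonds break: C7-C1, which ties the benzene ring to the carbonyl carbon, and N6-N4, which ties the inner nitrogen to the rest of the azide chain. One bond forms: C7-N6, which puts the ring carbon on the nitrogen. C7 thus changes its partner from C1 to N6, within one molecule. C1-N6 rises to a double bond, so C1 ends up with two double bonds, one to oxygen and one to N6. N4-N2 rises to a triple bond, and these two nitrogens leave as dinitrogen. The cyclobutyl group and the other ring carbons take part in none of these changes. All five changes belong to the same step, and the three forming and breaking bonds are the ones to follow along its path.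

Counted from the minimum at the reactant end of the path, the energies are electronic, at B3LYP-D3(BJ)/def2-SVP in the gas phase; how far a bond has come is measured by the share made of its change in Wiberg bond order from end to end of the path. This step's barrier is 40.9 kcal/mol and its reaction energy -46.2 kcal/mol. The saddle point has C7-N6 at 2.12 Å (bond order 0.18), C7-C1 at 1.56 Å (bond order 0.80) and N6-N4 at 1.76 Å (bond order 0.52). 34%: so far, on the mean, the three forming and breaking bonds have come at the saddle point; over 165 steps of the class, computed alike, the median is 35%, and the middle eight tenths run from 33% to 36%: this step lies at the lower edge of that span, within a point of its end. Up to a reaction energy of -47.7 kcal/mol, their median, these steps make up the more downhill half, with saddle points at a median of 35%; the other half at 35%: within a point of each other: in this class the two halves do not part; this step is of the less downhill half. Three classes computed alike, in the order of their median reaction energies, each with that median and with the median of how far the bonds have come at its saddle points: this step's own class, 165 steps: -47.7 kcal/mol, 35%; 97 steps of the kind a transfer of two hydrogens from an amine borane to a carbonyl group: -15.3 kcal/mol, 38%; 90 steps of the kind a retro-Diels-Alder loss of an alkyne from a 7-oxanorbornadiene to a furan: +11.2 kcal/mol, 60%. On a next step of this step's class allow for 2 points to either side of the class's median: eight of ten or more of its steps lie within that. With the geometries unchanged, a better level, ωB97M-V/def2-TZVP, gives this step a barrier of 31.8 kcal/mol and a reaction energy of -54.2 kcal/mol. At ωB97M-V/def2-TZVP the median reaction energy for this step's class would be about -56 kcal/mol in place of -47.7 kcal/mol.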